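`CC[O:2][C@:5]1(CCC(C)C)[N:6]=[N:4]1`

A: The bonds to settle are C5-N6 and C5-N4, in `CC[O:2][C@:5]1(CCC(C)C)[N:6]=[N:4]1>>CC[O:2][C:5]CCC(C)C.[N:6]#[N:4]`. Both break, and no bond forms.

B: What do the structures show around them?

A: The reactant holds a three-membered ring. Its atoms are C5, N6 and N4, with N6-N4 drawn as a double bond. On the product side that pair stands alone as `[N:6]#[N:4]`, drawn with a triple bond. C5 has four neighbours in the ring compound: N6, N4, O2 of the ethoxy group, and the first carbon of a branched alkyl chain. In `CC[O:2][C:5]CCC(C)C` only O2 and the chain carbon remain on C5.

A: As drawn, from left to right, this step is a loss of dinitrogen from a diazirine to a carbene.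

B: Then the questions are plain. Does the path pass through an intermediate, or do both ring bonds go in one event? Do they stretch alike? And does O2, right next to the reacting carbon, take any part?

A: Take the path as a whole. Along the path the bonds change in one stage.

B: And the two ring bonds, how do they compare?

A: The ring starts with C5-N6 measuring 1.46 Å at the reactant end of the path and C5-N4 measuring 1.46 Å. At the saddle point, C5-N4 at the transition state, 2.01 Å, is longer than C5-N6, 1.71 Å.

B: Charges are IAO charges and bond orders are Wiberg bond orders in the IAO basis, at B3LYP-D3(BJ)/def2-SVP. On that footing, how far has each ring bond come?

A: The bond order of C5-N6 at the transition state, 0.68, is larger than that of C5-N4, 0.53. In terms of progress, C5-N6 has covered 27% of the way to its product bond order at the transition state, and C5-N4 has covered 44% of the way to its product bond order. The two breaking bonds have made 36% of their change in bond order on average.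

B: Where does that put the saddle point between reactant and product?

A: This is an early transition state, with a synchronicity of 0.77 at the transition state.

B: What of the nitrogen pair and O2 at that point?

A: The same structure has N6-N4 with a bond order of 2.32 at the transition state and O2-C5 with a bond order of 1.25.

B: Which way does charge move on C5 as the ring opens?

A: C5 carries a charge of 0.33 e on C5 at the reactant end of the path, and then a charge of 0.16 e on C5 at the transition state.

B: That leaves the energy. How high is the climb to this structure?

A: For the convention, unless something else is named, an energy here is an electronic energy at ωB97M-V/def2-TZVP on geometries from B3LYP-D3(BJ)/def2-SVP in the gas phase, and a barrier is counted from the reactant at its lowest located minimum. The calculation gives a barrier in electronic energy above the reactant at its lowest located minimum at ωB97M-V/def2-TZVP//B3LYP-D3(BJ)/def2-SVP in the gas phase that comes to 28.6 kcal/mol.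

B: And where does the step end, with the carbene and the dinitrogen apart?

A: The two sides are separated by a -2.0 kcal/mol reaction energy in electronic energy between the separate, relaxed molecules of the two sides at ωB97M-V/def2-TZVP//B3LYP-D3(BJ)/def2-SVP in the gas phase.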